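`Cl/[CH:7]=[CH:2]\[CH2:8][N:5]=[N+:6]=[N-:1]>>Cl[C@@H:7]([N:1]=[N+:6]=[N-:5])[CH:2]=[CH2:8]`

`CC(C)(C)/[CH:7]=[CH:2]\[CH2:8][N:5]=[N+:6]=[N-:1]>>CC(C)(C)[C@H:7]([CH:2]=[CH2:8])[N:1]=[N+:6]=[N-:5]`

Each of the two reactions drawn here, read from left to right, is a [3,3]-sigmatropic shift of an allylic azide (Winstein rearrangement).

The chloro member and the tert-butyl member share one skeleton: a chain of three carbons, with a carbon-carbon double bond between C2 and C7 and a methylene at C8. The azide hangs on C8 through N5, runs on to the central N6 and ends at the terminal N1. The atoms in each molecule thus run in the order C7, C2, C8, N5, N6, N1. The change in both reactions is the same: the N1-C7 bond forms and the N5-C8 bond breaks. C2-C7 drops to a single bond, and C8-C2 rises to a double bond. The azide remains a chain of three nitrogens, but its point of attachment is now N1, and N5 is the free end.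

One group differs. The chloro member carries a chlorine atom on C7, and the tert-butyl member carries a tert-butyl group on that same carbon. C7 is itself a reacting atom: it is the carbon that takes on the new bond to N1. Each product is again an allylic azide, with a vinyl group ending in C8. In each product C7 holds a hydrogen, the azide, the vinyl group and the group that differs, which makes C7 a stereocentre.

The energies at both levels rest on the geometries optimised at B3LYP-D3(BJ)/def2-SVP; all barriers here are electronic energies in the gas phase; a gap is called only where it is larger than 1.0 kcal/mol; both members' barriers are counted from the reactant at its lowest located minimum.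

The chloro member comes to a barrier of 28.4 kcal/mol at B3LYP-D3(BJ)/def2-SVP, the tert-butyl member to one of 24.3 kcal/mol; between the two lies a gap of 4.1 kcal/mol, the tert-butyl member being the lower.

The barriers at B3LYP-D3(BJ)/def2-TZVP are 26.1 kcal/mol for the chloro member and 22.3 kcal/mol for the tert-butyl member; the gap is 3.8 kcal/mol, and the lower barrier is the tert-butyl member's.

The chloro member's barrier moves by -2.3 kcal/mol from B3LYP-D3(BJ)/def2-SVP to B3LYP-D3(BJ)/def2-TZVP, the tert-butyl member's by -2.0 kcal/mol: the gap (the tert-butyl member's barrier less the chloro member's) goes from -4.1 kcal/mol to -3.8 kcal/mol and so moves by 0.3 kcal/mol.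

Across 106 counted pairs of 82 reactions in this class, the median size of a barrier's move is 2.3 kcal/mol, that of a gap's move 0.4 kcal/mol; 0.9 kcal/mol or less holds for eight of ten gaps; of the 92 pairs whose gap is called at B3LYP-D3(BJ)/def2-SVP, the order is kept at B3LYP-D3(BJ)/def2-TZVP by 86, turned round by none and too close to call for 6; the count holds this pair too.

Where a further pair of the class comes in, the gap at B3LYP-D3(BJ)/def2-TZVP is estimated as the gap at B3LYP-D3(BJ)/def2-SVP, plus or minus 0.9 kcal/mol in eight cases of ten; the barriers themselves move at least twice as far: 2.3 kcal/mol in the median against 0.4 kcal/mol; the 0.9 kcal/mol comes from the spread of the gaps' moves and holds nothing of the error of either level.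

Worked on this pair: a move of 0.3 kcal/mol, within the 0.9 kcal/mol that eight of ten keep; and the order stands: the lower barrier is the tert-butyl member's at B3LYP-D3(BJ)/def2-SVP and at B3LYP-D3(BJ)/def2-TZVP.

How often such an estimate holds was counted on some computed cases of the class; for further cases it may hold less often.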